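The alcohol `[CH3:5][OH:9]` offers a carbon C5 with three hydrogens and the hydroxyl oxygen O9. The imine `C/[N:2]=[CH:6]/CCC(C)C` offers a nitrogen N2 that bears a methyl group and a carbon C6 that bears one hydrogen and a branched chain of five carbons. Four named atoms come from the alcohol and two from the imine, though the drawn reaction labels only the heavy atoms among them: `[CH3:5][OH:9].CC(C)CC/[CH:6]=[N:2]/C>>[CH2:5]=[O:9].CC(C)CC[CH2:6][NH:2]C`. On the left, H9 is the hydroxyl hydrogen on O9 and H5 is one of the three hydrogens on C5. On the right stand formaldehyde, `C=O`, and the secondary amine `CNCCCC(C)C`.

What has to happen can be read from the labels. Formaldehyde holds neither H9 nor H5, and the amine holds both. The alcohol therefore gives up two hydrogens from neighbouring atoms, and the imine takes them up across its double bond, one at each end. The computed step fixes the pairing: the hydrogen from carbon ends on carbon, and the hydrogen from oxygen ends on nitrogen. H5-C5 breaks and H5-C6 forms; O9-H9 breaks and H9-N2 forms. Two further bonds change their order: C5-O9 rises to a double bond and C6-N2 drops to a single bond.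

The remaining substituents stay in place. The other two hydrogens on C5 become the two hydrogens of formaldehyde. The hydrogen drawn on C6 stays there, and C6 ends with two hydrogens, the chain and N2. The methyl group stays on N2, which ends bonded to that methyl group, C6 and the former H9. No third species appears in the equation: as drawn, this is a transfer of two hydrogens from an alcohol to an imine.

Energies are electronic, at B3LYP-D3(BJ)/def2-SVP; the barrier is counted from the complex of the two partners; each number in a solvent rests on single points at the gas-phase geometries and is set against the gas phase; 0.5 kcal/mol or less counts as about the same. For this saddle point the calculation finds a barrier of 33.0 kcal/mol in the gas phase. For acetonitrile, the conductor-like model lowers the barrier by 1.3 kcal/mol; SMD lowers it by 1.5 kcal/mol. For toluene, the conductor-like model lowers the barrier by 0.6 kcal/mol; SMD lowers it by 0.6 kcal/mol. In the conductor-like model the barrier comes out 0.7 kcal/mol lower in acetonitrile than in toluene. Charges are IAO charges. The named atoms are C5, O9, H9 and H5 of the alcohol and C6 and N2 of the imine, and at them H5-C5 and O9-H9 break, H5-C6 and H9-N2 form, C5-O9 rises to a double bond and C6-N2 drops to a single bond. The named atoms bear 0.22 e less charge, whatever its sign, at the transition state than at the reactant end of the path. In every 100 steps computed alike whose named atoms bear over 0.10 e less charge, signs aside, at the transition state, acetonitrile in the conductor-like model lowers the barrier in 31, raises it in 34 and leaves it about the same in 35: this step belongs to the 31 with the lower barrier; in SMD acetonitrile lowers this step's barrier.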